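`CS[C:1](=[S:4])[O:9][C@H:8](C=O)[CH2:3]C(F)(F)F>>CS[C:1]([SH:4])=[O:9].O=C/[CH:8]=[CH:3]/C(F)(F)F`

`CO[CH2:3][C@H:8](C=O)[O:9][C:1](SC)=[S:4]>>CO/[CH:3]=[CH:8]/C=O.CS[C:1](=[O:9])[SH:4]`

Each of the two reactions drawn here, read from left to right, is a Chugaev elimination.

One change separates the two structures: C3 carries a trifluoromethyl group in the trifluoromethyl member and a methoxy group, bonded through its oxygen, in the methoxy member. Everything else is shared. Each reactant is a methyl xanthate: C1 bears a methylthio group, the thione sulfur S4 and O9, and O9 links it to the stereocentre C8. C8 also carries a formyl group and is bonded to C3, a methylene carbon that holds H3. In both reactions H3 passes from C3 to S4: H3-S4 forms, H3-C3 breaks, and C8-O9 breaks as well. C3-C8 rises to a double bond, O9-C1 rises to a double bond, and C1-S4 drops to a single bond. The changed group stands on C3, an atom that loses its bond to H3, and next to C8, which loses its bond to O9. Each member gives two products. One has C1 bearing O9 as a carbonyl oxygen, the methylthio group and S4 with the former H3 on it. The other is a trans alkene across C3 and C8, with the formyl group on C8 and the changed group on C3.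

Electronic energy and the gas phase apply to every barrier here; the zero of both barriers is the reactant at its lowest located minimum; at 1.0 kcal/mol or less a gap counts as too close to call; the geometries come from B3LYP-D3(BJ)/def2-SVP for both levels. At B3LYP-D3(BJ)/def2-SVP, the trifluoromethyl member has a barrier of 38.9 kcal/mol and the methoxy member one of 38.5 kcal/mol: the two lie 0.4 kcal/mol apart, too close to call. The trifluoromethyl member comes to a barrier of 36.4 kcal/mol at B3LYP-D3(BJ)/def2-TZVP, the methoxy member to one of 37.6 kcal/mol: the trifluoromethyl member has the lower barrier, by 1.2 kcal/mol. With the change of level the trifluoromethyl member's barrier moves by -2.5 kcal/mol and the methoxy member's by -0.9 kcal/mol; with its sign, as the methoxy member's barrier less the trifluoromethyl member's, the gap reads -0.4 kcal/mol and then +1.2 kcal/mol: a move of 1.6 kcal/mol. Among 124 counted pairs that 141 reactions of the class form, a barrier's move has a median size of 1.8 kcal/mol, a gap's move one of 0.7 kcal/mol, and eight of ten gaps move by no more than 1.1 kcal/mol; 86 of the pairs have a gap that is called at B3LYP-D3(BJ)/def2-SVP: at B3LYP-D3(BJ)/def2-TZVP the order is kept in 67 of these, turned round in none and too close to call in 19; this pair is among those counted. As for a further pair of this class, the gap at B3LYP-D3(BJ)/def2-SVP carries over to B3LYP-D3(BJ)/def2-TZVP as it is, within 1.1 kcal/mol in eight cases of ten; a single barrier is another matter: its median move, 1.8 kcal/mol, is at least twice the gap's, 0.7 kcal/mol; these numbers are on the change of level alone, not on how true either level is. This pair's own move of the gap, 1.6 kcal/mol, lies beyond the 1.1 kcal/mol that covers eight cases of ten; and an order that cannot be called at B3LYP-D3(BJ)/def2-SVP is called at B3LYP-D3(BJ)/def2-TZVP: the lower barrier is the trifluoromethyl member's.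

How often such an estimate holds was counted on some computed cases of the class; for further cases it may hold less often.

On the same geometries the more reliable ωB97M-V/def2-TZVP gives barriers of 45.8 kcal/mol for the trifluoromethyl member and 46.4 kcal/mol for the methoxy member.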